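Question: for the rearrangement `CC(C)O[C:5]([O:3][CH2:4][CH:2]=[CH2:7])=[CH2:9]>>CC(C)O[C:5](=[O:3])[CH2:9][CH2:7][CH:2]=[CH2:4]`, how far does the computed barrier differ from one level of theory to another when the structures are kept as they are?

The bonds change within a ring of six reacting atoms at the saddle point: C5, O3, C4, C2, C7 and C9, and the calculation finds this ring in a boat shape. The reactant `[CH2:7]=[CH:2][CH2:4][O:3][C:5](=[CH2:9])OC(C)C` holds these six atoms as an open chain. C9 is the methylene end of a double bond to C5. C5 carries the isopropoxy group and O3. O3 is bound to the allyl methylene C4. C4 is bound to C2, and C2 is double-bonded to the terminal methylene C7. The two ends of the chain are C9 and C7, and the new bond C9-C7 forms between them. Across the ring, O3-C4 breaks. The remaining four bonds of the ring change their order. C5-O3 rises to a double bond, which gives the carbonyl group of the ester. C4-C2 rises to a double bond, which gives the new terminal alkene. C9-C5 drops to a single bond, and C2-C7 drops to a single bond. The result is `[CH2:4]=[CH:2][CH2:7][CH2:9][C:5](=[O:3])OC(C)C`, an isopropyl ester with a butenyl chain on its carbonyl carbon. The isopropoxy group on C5 takes no part in the changes.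

The saddle point and the minima on both sides were optimised at B3LYP-D3(BJ)/def2-SVP in the gas phase, and every other level enters as a single point on those structures. On the convention for the energies: unless something else is named, an energy here is an electronic energy at B3LYP-D3(BJ)/def2-SVP in the gas phase, and a barrier is counted from the reactant at its lowest located minimum.

Two questions are open. What does each change of level do to the barrier? What are the barriers themselves?

The shifts come before the barriers. With the other small basis set, going from B3LYP-D3(BJ)/def2-SVP to B3LYP/6-31G(d)//B3LYP-D3(BJ)/def2-SVP, in electronic energy in the gas phase, raises the barrier, counted from the reactant at its lowest located minimum, by 1.3 kcal/mol (this shift includes the effect of dropping the dispersion correction). With the second density functional and the triple-zeta basis set, going from B3LYP-D3(BJ)/def2-SVP to ωB97M-V/def2-TZVP//B3LYP-D3(BJ)/def2-SVP, in electronic energy in the gas phase, raises the barrier, counted from the reactant at its lowest located minimum, by 5.5 kcal/mol.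

Now to the barriers, the geometry's own level leading the series: keeping the structures of the saddle point and of the minima on both sides as B3LYP-D3(BJ)/def2-SVP gave them, the barrier in electronic energy above the reactant at its lowest located minimum in the gas phase is 21.3 kcal/mol at B3LYP-D3(BJ)/def2-SVP, 22.6 kcal/mol at B3LYP/6-31G(d), 20.3 kcal/mol at B3LYP-D3(BJ)/def2-TZVP and 26.8 kcal/mol at ωB97M-V/def2-TZVP.

The reaction energy can be asked about at the same levels. How does the ester stand relative to the reactant? The geometry's own level yields a reaction energy of -37.5 kcal/mol in electronic energy between the separate, relaxed molecules of the two sides at B3LYP-D3(BJ)/def2-SVP in the gas phase. The second small basis set has a reaction energy of -36.8 kcal/mol in electronic energy between the separate, relaxed molecules of the two sides at B3LYP/6-31G(d)//B3LYP-D3(BJ)/def2-SVP in the gas phase. The triple-zeta single point comes out as a reaction energy of -36.3 kcal/mol in electronic energy between the separate, relaxed molecules of the two sides at B3LYP-D3(BJ)/def2-TZVP//B3LYP-D3(BJ)/def2-SVP in the gas phase. The remaining level returns a reaction energy of -37.1 kcal/mol in electronic energy between the separate, relaxed molecules of the two sides at ωB97M-V/def2-TZVP//B3LYP-D3(BJ)/def2-SVP in the gas phase.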